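`C[SiH:6](C)[C:8](c1ccc(C#N)cc1)=[O:1]`

Two bonds are on the board today, Si6-O1 and Si6-C8, in the step `C[SiH:6](C)[C:8](c1ccc(C#N)cc1)=[O:1]>>C[SiH:6](C)[O:1][C:8]c1ccc(C#N)cc1`. Reading from left to right, Si6-O1 forms, Si6-C8 breaks, and C8-O1 drops to a single bond. Silicon starts on C8 and ends on O1, while C8 keeps O1 and the aryl ring as its two neighbours, and the cyano group on that ring stays untouched. The step drawn here, read from left to right, is a 1,2-shift of silicon from carbon to oxygen in an acylsilane.

So we have three open questions. How high is the saddle point between these two structures? How does that height depend on the kind of energy we quote? And from which zero do we count it?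

Let us fix our terms: energies are given in electronic energy at ωB97M-V/def2-TZVP//B3LYP-D3(BJ)/def2-SVP in the gas phase, unless something else is named, and a barrier is counted from the reactant at its lowest located minimum. We start with the bare electronic energy, where the calculation places a 30.0 kcal/mol barrier at ωB97M-V/def2-TZVP//B3LYP-D3(BJ)/def2-SVP in the gas phase, in electronic energy, above the reactant at its lowest located minimum. Zero-point energy comes next, with a 28.9 kcal/mol barrier at ωB97M-V/def2-TZVP//B3LYP-D3(BJ)/def2-SVP in the gas phase, in electronic energy with zero-point energy, above the reactant at its lowest located minimum. Enthalpy is the next kind on the board, and there we read a 28.6 kcal/mol barrier at ωB97M-V/def2-TZVP//B3LYP-D3(BJ)/def2-SVP in the gas phase, in enthalpy, above the reactant at its lowest located minimum. Seen as a shift, going from electronic energy to enthalpy at B3LYP-D3(BJ)/def2-SVP in the gas phase lowers the barrier, counted from the reactant at its lowest located minimum, by 1.4 kcal/mol.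

Free energy follows, and the calculation reports a 29.6 kcal/mol barrier at ωB97M-V/def2-TZVP//B3LYP-D3(BJ)/def2-SVP in the gas phase, in free energy (harmonic, 1 atm), above the reactant at its lowest located minimum. As a shift, going from electronic energy to free energy (harmonic, 1 atm) at B3LYP-D3(BJ)/def2-SVP in the gas phase moves the barrier, counted from the reactant at its lowest located minimum, by 0.4 kcal/mol, which counts as about the same. The low modes get their own treatment in the next entry, a 29.4 kcal/mol barrier at ωB97M-V/def2-TZVP//B3LYP-D3(BJ)/def2-SVP in the gas phase, in free energy (low modes after Grimme, 1 atm), above the reactant at its lowest located minimum.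

Now the standard state. The standard state of a free energy for a dissolved species is the reference concentration at which that species is taken to stand. With that reference, our harmonic entry becomes a 29.6 kcal/mol barrier at ωB97M-V/def2-TZVP//B3LYP-D3(BJ)/def2-SVP in the gas phase, in free energy (harmonic, 1 M), above the reactant at its lowest located minimum. Our entry with the treated low modes becomes a 29.4 kcal/mol barrier at ωB97M-V/def2-TZVP//B3LYP-D3(BJ)/def2-SVP in the gas phase, in free energy (low modes after Grimme, 1 M), above the reactant at its lowest located minimum.

From where do we count? Only one molecule stands on the left of the arrow, so there is no complex of two partners to weigh. The path itself offers a zero of its own, and from there the calculation finds a 30.0 kcal/mol barrier at ωB97M-V/def2-TZVP//B3LYP-D3(BJ)/def2-SVP in the gas phase, in electronic energy, above the minimum at the reactant end of the path.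

Where does the step lead? It leads to the structure with O1 between Si6 and C8. The step has a reaction energy of 30.4 kcal/mol at B3LYP-D3(BJ)/def2-SVP in the gas phase, in electronic energy, between the minima at the two ends of the path. The path also carries a reaction energy of 24.0 kcal/mol at ωB97M-V/def2-TZVP//B3LYP-D3(BJ)/def2-SVP in the gas phase, in electronic energy, between the minima at the two ends of the path.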